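Both reactions start from a three-atom unit with a group on its carbon end. In the acetyl member this unit is `CC(=O)/[CH:6]=[N+:2](/C)[O-:8]`, and in the ethyl member it is `CC/[CH:6]=[N+:2](/C)[O-:8]`. C6 is doubly bonded to N2, and N2 bears a methyl group and O8, with a positive formal charge on N2 and a negative one on O8. The partner in both is `CC[C:5]#[CH:4]`, with a hydrogen on C4 and an ethyl group on C5.

The reaction as drawn for the acetyl member is `CC(=O)/[CH:6]=[N+:2](/C)[O-:8].CC[C:5]#[CH:4]>>CC[C:5]1=[CH:4][C@@H:6](C(C)=O)[N:2](C)[O:8]1`. Two bonds form, C6-C4 and O8-C5, while C6-N2 drops to a single bond and C4-C5 drops from a triple to a double bond. The one group that differs stands directly on C6, an atom that gains a bond.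

What should the acetyl group do to the barrier? The forecaster reasoned that the acetyl group would pull electron density out of the dipole and lower its accepting orbital. From the structures one would expect a better match with the alkyl-substituted alkyne. The forecaster expected C6 to become more electrophilic, and that should help the C6-C4 bond that forms there. The ethyl group was thought to offer none of this activation. The forecaster judged that the conjugation of the acetyl group would be partly lost as C6 pyramidalizes. The forecaster concluded that the acetyl member would have the lower barrier, and it guessed a size for the gap.

Unless something else is named, barriers are counted from the separated molecules and given in electronic energy, in the gas phase, at ωB97M-V/def2-TZVP//B3LYP-D3(BJ)/def2-SVP. The blind forecast that the acetyl member would have the lower barrier holds: the barrier in electronic energy above the separated molecules at ωB97M-V/def2-TZVP//B3LYP-D3(BJ)/def2-SVP in the gas phase for the ethyl member, 13.8 kcal/mol, is higher than that for the acetyl member, 11.4 kcal/mol. As for the margin, the blind forecast of 2.0 kcal/mol for the gap by which the acetyl member would lie below the other, both barriers taken in electronic energy above the separated molecules at ωB97M-V/def2-TZVP//B3LYP-D3(BJ)/def2-SVP in the gas phase, came out 0.4 kcal/mol too small, which counts as a hit. In the calculation, the barrier in electronic energy above the separated molecules at ωB97M-V/def2-TZVP//B3LYP-D3(BJ)/def2-SVP in the gas phase of the ethyl member lies 2.4 kcal/mol above that of the acetyl member. Beside this pair stands another, and the barrier in electronic energy above the separated molecules at B3LYP-D3(BJ)/def2-SVP in the gas phase for the acetyl member, 7.9 kcal/mol, is lower than that for the ethyl member, 9.1 kcal/mol.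

What do the two transition states look like? In both members the reacting atoms form a ring of five atoms. The acetyl member has its non-reacting carbonyl group s-trans, with the oxygen on the side of its bond to C6 away from the double bond C6-N2. The varied group stands on C6. The bond to ask about next is C6-C4. The saddle point of the acetyl member shows C6-C4 at 2.17 Å and O8-C5 at 2.12 Å at the transition state of the acetyl member, and that of the ethyl member shows C6-C4 at 2.18 Å and O8-C5 at 2.18 Å at the transition state of the ethyl member. By bond order is meant the Wiberg bond order in the IAO basis, at B3LYP-D3(BJ)/def2-SVP. The two members are about the same in the C6-C4 distance, the share of its change in bond order that C6-C4 has made and the share of its change in bond order that O8-C5 has made, all at the transition state. The transition state is early in both members.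

Where does each step end? The acetyl member arrives at `CCC1=C[C@@H](C(C)=O)N(C)O1` and the ethyl member at `CCC1=C[C@@H](CC)N(C)O1`. The reaction energy in electronic energy between the separate, relaxed molecules of the two sides at ωB97M-V/def2-TZVP//B3LYP-D3(BJ)/def2-SVP in the gas phase for the acetyl member, -51.8 kcal/mol, and that for the ethyl member, -51.0 kcal/mol, are about the same.

What of O8-C5, the other new bond? O8-C5 at the transition state of the acetyl member, 2.12 Å, is shorter than that bond at the transition state of the ethyl member, 2.18 Å. Does the O8-C5 distance at the transition state go along with the barrier here? In this pair the lower barrier in electronic energy above the separated molecules at ωB97M-V/def2-TZVP//B3LYP-D3(BJ)/def2-SVP in the gas phase goes with the shorter O8-C5 distance at the transition state.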